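Two bonds have to be made in `[CH:9]#[N+:4][NH-:2].COC(=O)O[CH:6]=[C:8](C)C>>COC(=O)O[C@@H:6]1[CH:9]=[N:4][NH:2][C:8]1(C)C`, C9-C6 and N2-C8, and no bond breaks outright in the drawing. C6-C8 drops to a single bond. C9-N4 is drawn triple on the left and double on the right.

A sceptic starts by asking what each molecule brings. In `[CH:9]#[N+:4][NH-:2]`, the terminal carbon C9 is triply bonded to N4, N4 carries a formal plus charge, and N2, with its one hydrogen, carries a formal minus charge. In `COC(=O)O[CH:6]=[C:8](C)C`, the double bond joins C6, which holds a hydrogen and the oxygen of the methyl carbonate group, to C8, which holds two methyl groups.

The ends C9 and N2 can meet the ends C6 and C8 in two ways. On the methyl-bearing carbon at nitrogen path, the pairing is the one drawn above: C9-C6 and N2-C8 form, and C8 with its two methyl groups ends up bonded to N2 in `COC(=O)O[C@@H:6]1[CH:9]=[N:4][NH:2][C:8]1(C)C`. On the methyl-bearing carbon at carbon path, the pairing is crossed: C9-C8 and N2-C6 form, and C6 with its oxygen substituent ends up bonded to N2 in `COC(=O)O[C@@H:6]1[NH:2][N:4]=[CH:9][C:8]1(C)C`. C8-C6 drops to a single bond here too. Each product is a ring of five atoms, built from the same atoms in a different order.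

The drawings settle the connectivity and leave every energy open. What has to be known, then? How far apart do the new partners stand at each saddle point? How high is each barrier, and what gap lies between the two? Where do the two products lie?

In both paths the reacting atoms form a ring of five atoms at the transition state. That shape is common to the pair, and the distances are the next thing to ask for. Take the methyl-bearing carbon at nitrogen path, whose optimised saddle point has 2.24 Å for C9-C6 and 2.46 Å for N2-C8 at the transition state of the methyl-bearing carbon at nitrogen path. A distance is one measure; how much bond is present at that point? By bond order is meant the Wiberg bond order in the IAO basis, at B3LYP-D3(BJ)/def2-SVP. On this measure, C9-C6 has covered 29% of the way to its product bond order at the transition state of the methyl-bearing carbon at nitrogen path, and N2-C8 has covered 21% of the way to its product bond order.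

The same two questions go to the methyl-bearing carbon at carbon path, with its crossed pairing of atoms. Its saddle point has 2.26 Å for C9-C8 and 2.43 Å for N2-C6 at the transition state of the methyl-bearing carbon at carbon path. The bond orders add that C9-C8 has covered 28% of the way to its product bond order, and N2-C6 has covered 21% of the way to its product bond order. Placed along the reaction coordinate, the transition state is early in both paths.

Distances and bond orders describe a geometry; the height of each saddle point is a separate matter. One convention covers the energies: unless something else is named, barriers are counted from the separated molecules and given in electronic energy, in the gas phase, at ωB97M-V/def2-TZVP//B3LYP-D3(BJ)/def2-SVP. For the two barriers themselves, going from the methyl-bearing carbon at nitrogen path to the methyl-bearing carbon at carbon path raises the barrier in electronic energy above the separated molecules at ωB97M-V/def2-TZVP//B3LYP-D3(BJ)/def2-SVP in the gas phase by 1.9 kcal/mol, from 9.6 kcal/mol to 11.5 kcal/mol. With both numbers in hand, the calculation's verdict is that the methyl-bearing carbon at nitrogen path is favoured over the methyl-bearing carbon at carbon path, of the paths computed.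

A sceptic then looks beyond the saddle points: where do the two products lie? The reaction energy in electronic energy between the separate, relaxed molecules of the two sides at ωB97M-V/def2-TZVP//B3LYP-D3(BJ)/def2-SVP in the gas phase on the methyl-bearing carbon at nitrogen path, -67.4 kcal/mol, is higher than that on the methyl-bearing carbon at carbon path, -71.8 kcal/mol.

One check remains, on how far the gap between the barriers hangs on the method. The reader can set a second pair of heights for the same two saddle points beside the first pair: the barrier in electronic energy above the separated molecules at B3LYP-D3(BJ)/def2-SVP in the gas phase on the methyl-bearing carbon at carbon path, 7.8 kcal/mol, is higher than that on the methyl-bearing carbon at nitrogen path, 6.2 kcal/mol.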